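The forecaster in this case had the structures of the step, the bonds that change, the level, the medium and the question asked. It could not see any computed energy, length or bond order. The step is drawn as `C/[N:3]=[N+:4](\C)[N-:8]C(=O)C(F)(F)F.CO/[CH:5]=[CH:6]/C>>CO[C@H:5]1[N:3](C)[N:4](C)[N:8](C(=O)C(F)(F)F)[C@@H:6]1C`. The step drawn here, read from left to right, is a 1,3-dipolar cycloaddition of an azimine to an alkene. Partner A is `C/[N:3]=[N+:4](\C)[N-:8]C(=O)C(F)(F)F`, which bears N3, N4 and N8, and partner B is `C/[CH:6]=[CH:5]/OC`, which bears C5 and C6.

The drawing itself offers a good deal. N3, N4 and N8 form a chain, with the formal positive charge on N4 and the formal negative charge on N8. N3 and N4 each carry a methyl group, and N8 carries the trifluoroacetyl group. In partner B, C5 bears the methoxy group and C6 bears a methyl group. The bonds N3-C5 and N8-C6 form, while N3-N4 and C5-C6 each drop to a single bond. The product as drawn holds a ring of five atoms, three of them nitrogen and two of them carbon.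

The forecaster reasoned that the trifluoroacetyl group would pull density out of N8 and leave the dipole poor in electrons. It reasoned that the filled orbital of partner B and the empty orbital of partner A should govern the step. The forecaster expected C6 to be the electron-rich end of partner B and N3 to be the electrophilic end of partner A. The forecaster reasoned that a bond from N3 to C5 would leave this pairing partly unused and should raise the barrier somewhat. It expected the inherent reactivity of the dipole and the donor strength of partner B to hold the barrier down. It guessed a figure for the free-energy barrier above the complex of the two partners.

For the transition state, the forecaster expected N3-C5 to be the shorter of the two forming bonds, since N3 should be the more electrophilic nitrogen and C5 the more polarizable carbon. It expected N8-C6 to be the longer one, since N8 would be deactivated by its acyl group. The forecaster judged both distances to be far from their final values and the reacting carbon-carbon bond to be only partly stretched, and it concluded that the transition state should lie centrally along the path.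

Now the calculation. Barriers are counted from the complex of the two partners; unless something else is named they are given in free energy (harmonic, 1 M), in the gas phase, at ωB97M-V/def2-TZVP//B3LYP-D3(BJ)/def2-SVP. The path computed for this step runs through the exo saddle point. Endo and exo go by the alkene's methyl group here, and not by its ether group. The climb to the saddle point can first be split into the cost of distorting each partner and the energy of their interaction. The 12.2 kcal/mol of electronic energy to distort partner A, the 15.0 kcal/mol of electronic energy to distort partner B and the electronic interaction energy of -20.8 kcal/mol between them add up to the barrier of 6.4 kcal/mol in electronic energy above the separated molecules at B3LYP-D3(BJ)/def2-SVP in the gas phase. For the step as a whole the calculation arrives at a barrier in free energy (harmonic, 1 M) above the complex of the two partners at ωB97M-V/def2-TZVP//B3LYP-D3(BJ)/def2-SVP in the gas phase that comes to 27.2 kcal/mol. The blind forecast of 18.0 kcal/mol for the barrier in free energy (harmonic, 1 M) above the complex of the two partners at ωB97M-V/def2-TZVP//B3LYP-D3(BJ)/def2-SVP in the gas phase was 9.2 kcal/mol too low. The path closes the ring with a reaction energy of -25.3 kcal/mol in free energy (harmonic, 1 M) between the minima at the two ends of the path at ωB97M-V/def2-TZVP//B3LYP-D3(BJ)/def2-SVP in the gas phase.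

The geometry of the saddle point comes next. The optimised structure has N3-C5 measuring 2.01 Å at the transition state. The forecast of 2.20 Å for N3-C5 was 0.19 Å too long. Its counterpart on the other end of the dipole's chain appears as N8-C6 measuring 2.09 Å. The forecast of 2.32 Å for N8-C6 was 0.23 Å too long. For the product, the structure has N3-C5 measuring 1.42 Å at the product end of the path and N8-C6 measuring 1.49 Å.

How far have the bonds come at the saddle point? The charges are IAO charges and the bond orders are of Wiberg's kind, in the IAO basis, at B3LYP-D3(BJ)/def2-SVP. The two new contacts carry a bond order of 0.46 for N3-C5 at the transition state and a bond order of 0.38 for N8-C6. The two bonds of the partners' own frameworks carry a bond order of 1.25 for N3-N4 and a bond order of 1.32 for C5-C6. N3-C5 stands at 44% of its change in bond order, and N8-C6 stands at 40% of its change in bond order. On average the two forming bonds stand at 42% of their change in bond order. The saddle point also has a synchronicity of 0.96 at the transition state. The blind forecast that the transition state would be central holds: the saddle point is central.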